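Which groups sit on the reacting atoms of `CN[C:7](=O)/[C:9]([OH:3])=[CH:6]/O>>[H]/[O+:3]=[C-:9]\[CH:6](O)[C:7](=O)NC`? The reactant has a chain of three carbons, C7, C9 and C6. C7 is the carbonyl carbon of a methylamide group and is bonded to C9. C9 bears the hydroxy oxygen O3 and is doubly bonded to C6. C6 bears a hydrogen and a second hydroxy group.

What kind of change does the drawing ask for? In this step, as in every member of its class, a carbon-carbon bond forms, a carbon-carbon bond breaks, a carbon-oxygen single bond becomes a double bond and a carbon-carbon double bond becomes a single bond; the members are steps that start from one molecule, all from a public data set and recomputed here. Of a structure only the changing bonds, and which of them have an atom in common, decide on membership; 10 non-hydrogen atoms is the largest member's size.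

Which atoms do these changes fall on? The bond that forms is C7-C6, and the bond that breaks is C7-C9, so C7 is the atom these two bonds share. C9-O3 rises to a double bond, and C9-C6 drops to a single bond. At the saddle point, C7, C9 and C6 form a three-membered ring, and O3 lies outside it.

What does each reacting atom bear in the product? C6 bears four groups: its hydrogen, its hydroxy group, the methylamide group and C9. C9 has two neighbours, C6 and O3, and carries a formal negative charge. O3 bears a hydrogen and carries a formal positive charge.

In this class one molecule passes through the saddle point; its barriers here are measured from the minimum at the reactant end of the path, at B3LYP-D3(BJ)/def2-SVP, gas phase, on that level's own geometries and harmonic frequencies. No vibration is ever at rest; what all of them keep at absolute zero is the zero-point energy, and its change enters the barrier. This step has an electronic barrier of 69.1 kcal/mol; with zero-point energy it stands at 67.6 kcal/mol: a correction of -1.5 kcal/mol. 65 of this class's steps give a median correction of -1.9 kcal/mol; their middle four fifths span -2.5 kcal/mol to -1.4 kcal/mol; the step told here lies inside that range. To estimate a further step of this class, take 1.9 kcal/mol off its electronic barrier and expect to be within 0.6 kcal/mol, as for at least four in five counted steps. Checked on this step itself: 67.2 kcal/mol from the rule, 67.6 kcal/mol from the calculation, a distance of 0.4 kcal/mol, inside the margin.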